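A: The problem as it is set. Take the step `C/[C:9](=[C:8](\O)[CH:2]=O)[CH2:5]N>>N[CH2:5][CH:2]=O.C[C:9]#[C:8]O`, in which one molecule gives two. How high is the barrier, and which of C5-C2 and C8-C2 is further along at the transition state? On the convention: the level is B3LYP-D3/TZVP in the gas phase and the energies are given in electronic energy, unless something else is named; a barrier is counted from the reactant as the data set optimised it on its own. The energies are the RGD1 data set's own, at B3LYP-D3/TZVP; the set assigned the saddle point to this reaction with a trained classifier and reports no path followed from it at a DFT level; bond orders and charges are ours, at B3LYP-D3(BJ)/def2-SVP on the data set's geometries.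

B: Begin with the drawing. What is bonded to what?

A: In the reactant C9 and C8 share a double bond. C9 bears a methyl group and the aminomethyl carbon C5. C8 bears a hydroxyl group and the aldehyde carbon C2. In the products C5 is bonded to C2, and the other molecule holds C9 and C8 joined by a triple bond.

B: Then list the changes.

A: C5-C2 forms. C5-C9 breaks. C8-C2 breaks. The four reacting atoms C5, C9, C8 and C2 make a ring of four at the saddle point.

B: What would one expect from the structures alone?

A: The forecaster pictured C5 shifting over the three-carbon unit while that unit is cut. It reasoned that C5 would have to be partly bonded to both C9 and C2 with poor overlap to each. It thought that the amino, hydroxyl and aldehyde groups would give little help. It expected an unstable alkynol product, so it expected an energy cost for the step and a barrier above usual pericyclic values. For the geometry the forecaster guessed C5 to sit roughly between its two partners, and it guessed that the forming bond would be somewhat longer than the breaking one.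

B: Now the height.

A: The calculation gives a 105.6 kcal/mol barrier in electronic energy at B3LYP-D3/TZVP in the gas phase (above the reactant as the data set optimised it on its own). On the height: the blind forecast of 68.0 kcal/mol for the barrier in electronic energy at B3LYP-D3/TZVP in the gas phase (above the reactant as the data set optimised it on its own) came out 37.6 kcal/mol too low.

B: And the two sides against each other?

A: The calculation gives a reaction energy of 51.2 kcal/mol in electronic energy at B3LYP-D3/TZVP in the gas phase (between the molecules of the two sides, each as the data set optimised it on its own). For the back reaction it gives a reverse barrier of 54.4 kcal/mol in electronic energy at B3LYP-D3/TZVP in the gas phase (above the separate products, each as the data set optimised it on its own).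

B: Where does C5 sit at the saddle point?

A: The calculated geometry shows lengths of 1.90 Å for C5-C2 and 2.37 Å for C5-C9 and 1.53 Å for C8-C2 at the transition state. On the forming bond: the forecast of 2.15 Å for C5-C2 came out 0.25 Å too long. On the breaking bond at C5: the forecast of 2.05 Å for C5-C9 came out 0.32 Å too short.

B: Lengths alone do not tell how far a bond has changed. What do you use?

A: Bond orders, and a word on their meaning: by bond order is meant the Wiberg bond order in the IAO basis, by charge the IAO charge, at B3LYP-D3(BJ)/def2-SVP on the data set's geometries. The calculation gives a C5-C2 bond order of 0.56 at the transition state, a C5-C9 bond order of 0.23 and a C8-C2 bond order of 0.85.

B: As shares of each bond's change?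

A: On the forming bond: C5-C2 has made 57% of its change in bond order. On the bond between C8 and the aldehyde carbon: C8-C2 has made 19% of its change in bond order.

B: That is the comparison asked for.

A: Yes: at the transition state, C8-C2 is less advanced than C5-C2.

B: And the alkene bond?

A: For it the calculation gives a C8-C9 bond order of 1.85 at the transition state.

B: Write it down.

A: Answer: a barrier of 105.6 kcal/mol in electronic energy at B3LYP-D3/TZVP in the gas phase (above the reactant as the data set optimised it on its own); C5-C2 further along than C8-C2 at the transition state.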